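`CC[N+:6](=[CH2:3])[O-:7].COC(=O)[C:4]#[N:2]`

The bonds to be made, C3-N2 and O7-C4, join the labelled atoms of `CC[N+:6](=[CH2:3])[O-:7].COC(=O)[C:4]#[N:2]>>CC[N:6]1[CH2:3][N:2]=[C:4](C(=O)OC)[O:7]1`. The step drawn here, read from left to right, is a 1,3-dipolar cycloaddition of a nitrone to a cyano group. In the nitrone, N6 carries a formal positive charge and three substituents: an ethyl group, the oxygen O7 with a formal negative charge, and the methylene carbon C3, to which it is double-bonded. In the cyano compound, a triple bond joins C4 to the terminal nitrogen N2, and C4 also bears a methyl ester group. What is broken in the drawing is bond order alone: C3-N6 drops to a single bond, and N2-C4 drops from a triple to a double bond. The product contains a ring of five atoms as drawn, in the sequence N6, C3, N2, C4, O7, with O7 bonded back to N6. C3 there is a methylene carbon between the two nitrogens N6 and N2. C4 is double-bonded to N2 and carries O7 and the ester group. Neither N6 nor O7 has a formal charge in the product. One level serves throughout, B3LYP-D3(BJ)/def2-SVP, and the energies are electronic; every barrier is taken from the separated molecules; the geometries are those optimised in the gas phase, and a solvent model enters by single-point energies on them. This step's barrier stands at 5.0 kcal/mol in the gas phase and at 6.5 kcal/mol in a conductor-like polarizable continuum model of toluene: the change of medium shifts the barrier by +1.5 kcal/mol. Across the 56 steps counted in this class, the median shift of the barrier is +2.2 kcal/mol; eight of ten lie between +0.9 kcal/mol and +3.3 kcal/mol; this step, itself counted, lies within that span. When a further step of the class is taken up, the barrier in the conductor-like model of toluene is estimated as the one in the gas phase plus 2.2 kcal/mol, plus or minus 1.3 kcal/mol (so far does the span reach from its median); the margin tells how well the one medium's barrier can stand in for the other's, nothing on the continuum model's accuracy; more than half of the median shift is margin here (1.3 kcal/mol of 2.2 kcal/mol): the direction carries to a further step, the size much less so. Worked through for this step, 5.0 kcal/mol plus 2.2 kcal/mol equals 7.2 kcal/mol; the barrier computed in the conductor-like model of toluene is 6.5 kcal/mol; the gap, 0.7 kcal/mol, lies inside the margin; had nothing been added, 1.5 kcal/mol would lie between the two.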